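`CO[C:9]1=[N:3][C@@H:2](c2ccoc2)[CH2:6]1`

The reactant is drawn with a four-membered ring that holds one nitrogen and three carbons. A methoxy group sits on C9, which carries the double bond to N3 in the ring. C2 bears one hydrogen and a furan ring, and it is drawn as a stereocentre. C6 is a methylene group between C2 and C9. Neither side carries a formal charge.

As drawn, the reaction is `CO[C:9]1=[N:3][C@@H:2](c2ccoc2)[CH2:6]1>>CO[C:9](/[N:3]=[CH:2]/c1ccoc1)=[CH2:6]`. As drawn, from left to right, this step is a four-electron ring opening of a 1-azetine.

Comparing the two sides, C6-C2 breaks. C6-C9 rises to a double bond, N3-C2 rises to a double bond, and C9-N3 drops to a single bond. On the product side the four atoms C6, C9, N3 and C2 form an open chain. C6 is now a methylene end on C9, the methoxy group stays on C9, and the furan ring stays on C2, which is no longer a stereocentre. The bonds of the furan ring stand among neither the bonds that form nor those that break.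

The structures leave several things open: how the bonds change along the path, where the transition state stands, and what the climb to it costs. In what comes next, the level is B3LYP-D3(BJ)/def2-SVP in the gas phase and the energies are given in electronic energy, unless something else is named; a barrier is counted from the minimum at the reactant end of the path. The bond orders are of Wiberg's kind, in the IAO basis.

In how many stages do the bonds change? Along the path the bonds change in one stage.

Where on the path does the transition state lie? The transition state lies at 41% of the stretch of the path in which the bonds change. Judged by how far the bond changes have come, the transition state is central.

The one bond that breaks is the bond to look at, and in the calculation, 41% into the stretch of the path in which the bonds change, the electronic energy at B3LYP-D3(BJ)/def2-SVP in the gas phase stands at 28.7 kcal/mol above the minimum at the reactant end of the path; C6-C2 is 2.16 Å long (bond order 0.53). The climb to this transition state comes out as a barrier of 28.7 kcal/mol in electronic energy above the minimum at the reactant end of the path at B3LYP-D3(BJ)/def2-SVP in the gas phase. Beside it stands a barrier of 33.8 kcal/mol in electronic energy above the minimum at the reactant end of the path at ωB97M-V/def2-TZVP//B3LYP-D3(BJ)/def2-SVP in the gas phase.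

And where does C6-C2 pass the middle of its change? C6-C2 reaches half of its change at 42% of the stretch of the path in which the bonds change.

Then C6-C2 is read once more in the calculation: 98% into the stretch of the path in which the bonds change, the electronic energy at B3LYP-D3(BJ)/def2-SVP in the gas phase stands at 11.9 kcal/mol above the minimum at the reactant end of the path; C6-C2 is 2.61 Å long (bond order 0.13). At 98% of that stretch the path is not yet at its end: the energy there lies 13.2 kcal/mol above the minimum at the product end of the path. The step comes out with a reaction energy of -1.3 kcal/mol in electronic energy between the minima at the two ends of the path at B3LYP-D3(BJ)/def2-SVP in the gas phase. This step's reaction energy is better taken from ωB97M-V/def2-TZVP, which on the same geometries gives +5.4 kcal/mol. In electronic energy the path therefore ends above its start, not below. A path's ends need not be the lowest conformers: between the lowest located minima of the two sides, ωB97M-V/def2-TZVP gives an electronic reaction energy of +0.9 kcal/mol.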